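Five atoms make the ring in which the bonds change, and the reaction as drawn labels them: `C[Si](C)(C)[C:1]#[N+:5][O-:9].N#C[C:6]#[C:8]C#N>>C[Si](C)(C)[c:1]1[n:5][o:9][c:8](C#N)[c:6]1C#N`. As drawn, from left to right, this step is a 1,3-dipolar cycloaddition of a nitrile oxide to an alkyne. On one side of the ring stand C1, N5 and O9, the chain of the silicon-bearing molecule; on the other stand C6 and C8, the two carbons of the triple bond between the cyano groups. C1 is joined to C6 and O9 to C8, so a ring closes through two new bonds, C1-C6 and O9-C8. The silicon group stays on C1, and a cyano group stays on each of C6 and C8.

What has to be known before anyone quotes a barrier for this step? Which kind of energy is the number? From which zero is it counted? How far does it move when either choice changes?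

Any figure needs its terms stated: unless something else is named, barriers are counted from the separated molecules and given in electronic energy, in the gas phase, at ωB97M-V/def2-TZVP//B3LYP-D3(BJ)/def2-SVP. On the bare electronic energy, the saddle point carries a barrier of 12.9 kcal/mol at ωB97M-V/def2-TZVP//B3LYP-D3(BJ)/def2-SVP in the gas phase, in electronic energy, above the separated molecules.

That figure describes motionless nuclei, and a careful reader asks what vibration does to it. Zero-point energy is the vibrational energy that a molecule keeps even in its lowest quantum state. With that term in place, the saddle point carries a barrier of 13.3 kcal/mol at ωB97M-V/def2-TZVP//B3LYP-D3(BJ)/def2-SVP in the gas phase, in electronic energy with zero-point energy, above the separated molecules. Next comes enthalpy, with a barrier of 12.8 kcal/mol at ωB97M-V/def2-TZVP//B3LYP-D3(BJ)/def2-SVP in the gas phase, in enthalpy, above the separated molecules. What does free energy do to the count? In free energy the saddle point carries a barrier of 23.9 kcal/mol at ωB97M-V/def2-TZVP//B3LYP-D3(BJ)/def2-SVP in the gas phase, in free energy (harmonic, 1 atm), above the separated molecules. Does the treatment of the low modes matter? Treated after Grimme, they give a barrier of 24.4 kcal/mol at ωB97M-V/def2-TZVP//B3LYP-D3(BJ)/def2-SVP in the gas phase, in free energy (low modes after Grimme, 1 atm), above the separated molecules. And the standard state? For the harmonic treatment, the change of standard state brings a barrier of 22.0 kcal/mol at ωB97M-V/def2-TZVP//B3LYP-D3(BJ)/def2-SVP in the gas phase, in free energy (harmonic, 1 M), above the separated molecules. For the treatment after Grimme, it brings a barrier of 22.5 kcal/mol at ωB97M-V/def2-TZVP//B3LYP-D3(BJ)/def2-SVP in the gas phase, in free energy (low modes after Grimme, 1 M), above the separated molecules.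

All of these start from the separated molecules. Yet the two partners also form a complex, and that minimum is a zero of its own. Taken from there, the electronic energy gives a barrier of 18.5 kcal/mol at ωB97M-V/def2-TZVP//B3LYP-D3(BJ)/def2-SVP in the gas phase, in electronic energy, above the complex of the two partners. Kept at that zero, the free energy with the low modes after Grimme gives a barrier of 19.5 kcal/mol at ωB97M-V/def2-TZVP//B3LYP-D3(BJ)/def2-SVP in the gas phase, in free energy (low modes after Grimme, 1 M), above the complex of the two partners.

How far apart do the two zeros lie at the level of the geometries? Counted from the complex of the two partners the barrier in electronic energy at B3LYP-D3(BJ)/def2-SVP in the gas phase is 7.9 kcal/mol higher than counted from the separated molecules. One caution: in a basis of this size each partner borrows the other's basis functions once the two are close, which lowers the complex and the transition state by a few kcal/mol against the separated molecules (basis-set superposition).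

Where does the step lead? The path ends with a -64.7 kcal/mol reaction energy at ωB97M-V/def2-TZVP//B3LYP-D3(BJ)/def2-SVP in the gas phase, in electronic energy, between the minima at the two ends of the path. The geometries' own level gives a -55.3 kcal/mol reaction energy at B3LYP-D3(BJ)/def2-SVP in the gas phase, in electronic energy, between the minima at the two ends of the path.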